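`CCO[c:2]1nc[cH:3][n:6][n:9]1.CC(C)(F)[C:8]#[CH:5]`

The bonds C2-C8, C3-C5, C2-N9 and N6-C3 are the ones at issue in `CCO[c:2]1nc[cH:3][n:6][n:9]1.CC(C)(F)[C:8]#[CH:5]>>CCO[c:2]1nc[cH:3][cH:5][c:8]1C(C)(C)F.[N:6]#[N:9]`.

As drawn, from left to right, this step is a Diels-Alder reaction of a triazine or pyridazine with an alkyne in which dinitrogen leaves in the same kinetic step. From the saddle point the path followed at this level leads down to the aromatic ring and dinitrogen and passes the bicyclic adduct's geometry without stopping at a minimum.

The left side holds two molecules. One is a six-membered ring of three nitrogen atoms and three carbon atoms, with an ethoxy group on one of the carbons. Within this ring, C2 carries the ethoxy group and is bonded to N9 and to an unlabelled ring nitrogen. C3 carries a hydrogen and is bonded to N6 and to an unlabelled ring carbon, and N6 and N9 are bonded to each other. The other molecule is a terminal alkyne, with C8 and C5 joined by a triple bond. C5 carries a hydrogen, and C8 carries a carbon that bears one fluorine and two methyl groups.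

The right side also holds two molecules. One is dinitrogen, N6 and N9 joined by a triple bond. The other is a pyridine, a six-membered ring with one nitrogen atom. On the product side, C2-C8 and C3-C5 are new bonds, and they place C8 and C5 in the ring between C2 and C3. C2-N9 and N6-C3 are lost, and N6 and N9 stand outside the ring. C8-C5, a triple bond on the left, is a ring bond on the right. In the pyridine, the ethoxy group on C2 and the fluorinated group on C8 stand on neighbouring ring atoms, and C2 is bonded to the ring nitrogen.

All energies are electronic energies in the gas phase; one set of geometries, optimised at B3LYP-D3(BJ)/def2-SVP, serves both levels; a reaction energy is the difference between the separate, relaxed molecules of the two sides. At B3LYP/def2-SVP this step's reaction energy is -97.4 kcal/mol; at B3LYP-D3(BJ)/def2-SVP it is -102.2 kcal/mol, a shift of -4.8 kcal/mol. In this class, with 156 steps counted, the median shift is -3.9 kcal/mol and eight of ten fall between -5.6 kcal/mol and -2.8 kcal/mol; among those counted, this step lies inside that span. As to a further step of the class, the class's rule gives that step's reaction energy at B3LYP-D3(BJ)/def2-SVP as the one at B3LYP/def2-SVP less 3.9 kcal/mol, usually to within 1.7 kcal/mol, as far as that span reaches from the median; such a margin covers the move from one level to the other and says nothing of the error left at the second. This step by the rule: -97.4 kcal/mol less 3.9 kcal/mol comes to -101.3 kcal/mol; the value computed at B3LYP-D3(BJ)/def2-SVP is -102.2 kcal/mol; the two values lie 0.9 kcal/mol apart, inside the margin.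

How often such an estimate holds was counted on some computed cases of the class; for further cases it may hold less often.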